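Which bonds have to be made and broken in the step `CO[B:4](OC)[CH2:5]/[CH:3]=[CH:8]/Cl.C[CH:1]=[O:7]>>CO[B:4](OC)[O:7][C@@H:1](C)[C@H:8](Cl)[CH:3]=[CH2:5]`, and how does this step stand in its class?

The step drawn here, read from left to right, is an allylboration of an aldehyde.

Two bonds have to be made, C8-C1 and B4-O7, and one has to be broken, C5-B4. In the same step C3-C5 rises to a double bond, while C8-C3 and O7-C1 each drop to a single bond. On the left stand two molecules. The first is a boronic ester: B4 carries two methoxy groups and the methylene carbon C5, C5 is bonded to C3, and C3 is double-bonded to C8, which bears a chlorine atom and one hydrogen. The chlorine atom and C5 are drawn trans across that double bond. The second molecule is acetaldehyde, whose carbonyl carbon C1 bears a methyl group and one hydrogen and is double-bonded to O7. On the right stands one molecule, a borate ester: B4 carries O7 beside its two methoxy groups, and O7 is bonded to C1. C1 bears the methyl group, one hydrogen and C8. C8 bears the chlorine atom, one hydrogen and C3. C1 and C8 are drawn as stereocentres. C3 and C5 make up a vinyl group, with C5 as its methylene end.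

All energies are electronic energies in the gas phase; both levels are run on one set of geometries, from B3LYP-D3(BJ)/def2-SVP; by reaction energy is meant the difference between the separate, relaxed molecules of the two sides.

The reaction energy of this step is -46.2 kcal/mol at B3LYP-D3(BJ)/def2-SVP, -40.3 kcal/mol at B3LYP-D3(BJ)/def2-TZVP: a shift of +5.9 kcal/mol.

Within the class, over 98 counted steps, the same change of level shifts the reaction energy by +6.1 kcal/mol in the median, by +5.1 kcal/mol to +6.9 kcal/mol in eight of ten; among those counted, this step lies inside that span.

For a further step in this class, add 6.1 kcal/mol to its reaction energy at B3LYP-D3(BJ)/def2-SVP to estimate the one at B3LYP-D3(BJ)/def2-TZVP, allowing 1.0 kcal/mol, that span's farthest reach from its median; what the margin covers is the shift's spread among the counted steps, not the error of either level.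

This step by the rule: -46.2 kcal/mol plus 6.1 kcal/mol comes to -40.1 kcal/mol; the calculation at B3LYP-D3(BJ)/def2-TZVP has -40.3 kcal/mol; the difference, 0.2 kcal/mol, is inside the margin.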